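`[NH:4]([c:5]1c2ccccc2c(S(=O)(O)=O)c[c:7]1O)[C:1](=[O:3])[c:8]1[c:6](ccc2c1cccc2)O`

Two naphthalene groups flank the bond C1-N4. C1 holds the carbonyl oxygen O3 and the ring carbon C8, whose neighbour C6 bears a hydroxyl. N4 holds H4 and the ring carbon C5, whose neighbour C7 bears a hydroxyl, and a sulfonic acid group sits on that same ring.

`[NH:4]([c:5]1c2ccccc2c(S(=O)(O)=O)c[c:7]1O)[C:1](=[O:3])[c:8]1[c:6](ccc2c1cccc2)O`

What happens here is a rotation about the bond from carbon to nitrogen of an N-aryl amide. The moving part is C1-N4, with O3 and C8 on one end and H4 and C5 on the other. Behind both geometries and energies stands a neural network potential, OrbMol v2.

The forecaster reasoned that C1-N4 held partial double-bond character and that turning it would break the overlap of the nitrogen lone pair with the carbonyl. The forecaster placed the bulky ring on N4 on the side of O3 at the start, the usual favoured arrangement, and judged the end form, with both large aromatic groups on one side, to lie clearly higher in energy. That ring, crowded by its peri hydrogen, was taken to twist out of the amide plane, competing only weakly for the lone pair and keeping the barrier at a normal secondary amide value instead of the lower anilide value. The hydroxyl at C6 was thought able to donate a hydrogen bond to O3, polarising the carbonyl and strengthening the amide resonance, which pushed the barrier up. The hydroxyl at C7 was also taken to reach O3 at the start, a contact lost on turning, at further cost. Against these, the forecaster took off a little for the polar planar form, which had no stabilising surroundings in the gas phase, and a little for strain in the starting form. At the saddle, the axis was pictured losing its double-bond character and stretching toward a single-bond value.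

The potential approximates ωB97M-V in def2-TZVPD. The side of O3 is held by C5 at the outset and by H4 at the finish. Barriers count from the starting form, in gas-phase electronic energy. The path crosses a saddle point 14.8 kcal/mol above the start. The path was traced from one starting conformer. The end lies at -0.7 kcal/mol against the start, which counts as level. The guess for the barrier, 19.0 kcal/mol, proved 4.2 kcal/mol too high. The torsion angle O3-C1-N4-H4 is about 160° at the outset, 48° at the top and about 15° at the finish. At the outset the torsion O3-C1-N4-C5 is about 5°, at the top -79°, at the finish about -170°. At the top C5 and H4 straddle the carbonyl plane and lean toward O3. At the outset C1-N4 is 1.37 Å, at the top 1.43 Å, at the finish 1.37 Å. The guess of 1.44 Å for the axis at the transition state lay 0.01 Å too long. At the top the angle sum at N4 comes to about 340°; it is 354° at the outset and 360° at the finish. N4-C5 turns as well on the way. At the top the twist about N4-C5 (zero when flat) comes to about 35°; it is about 65° at the outset and about 55° at the finish. The group joined through C1-C8 turns as well. The tilt about C1-C8, counted from flat, moves from about 30° through about 0° at the top to about 40°. Just one of the two ways over the top was calculated.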